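`C[N+:7](C)([O-:6])[CH2:2]/[CH:1]=[CH:3]/c1ccc(C#N)cc1>>C[N:7](C)[O:6][C@@H:3](c1ccc(C#N)cc1)[CH:1]=[CH2:2]`

`C[N+:7](C)([O-:6])[CH2:2]/[CH:1]=[CH:3]/c1cccc(F)c1>>C[N:7](C)[O:6][C@@H:3](c1cccc(F)c1)[CH:1]=[CH2:2]`

The pair shown is made of two reactions of a single class: from left to right as drawn, a [2,3]-Meisenheimer rearrangement of an allylic amine oxide each time.

Both reactions share one core. On the left-hand side stands a nitrogen, N7, carrying two methyl groups, an oxygen and an allyl chain, with N7 drawn positive and O6 drawn negative. The chain runs from N7 to the methylene carbon C2, on to C1, and across a trans double bond to C3, and C3 carries the aromatic ring. On the right-hand side stands a neutral molecule: the formal charges are gone, N7 with its two methyl groups is bonded to O6, and O6 is bonded to C3. C3 now holds a hydrogen, the ring, O6 and C1, and the chain ends in a vinyl group with C2 as its methylene end.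

In both reactions the new bond is C3-O6, and C2-N7 is lost. C1-C2 rises to a double bond, and C3-C1 drops to a single bond.

One group differs. The 4-cyanophenyl member has a cyano group on the ring carbon opposite the one bonded to C3. The 3-fluorophenyl member has a fluorine atom in its place, on a ring carbon with one ring carbon between it and the carbon bonded to C3. The ring stands on C3 on both sides of each reaction, and the changed group stands further off, on that ring, away from every atom whose bonds change.

Which member has the lower, that is the more negative, reaction energy is said only for differences above 1.0 kcal/mol; only the medium changes; the reaction energies stay electronic and at B3LYP-D3(BJ)/def2-SVP; one definition serves both members: right-hand side less left-hand side, taken between the reactant and the product, each at its lowest located minimum; in the solvent model no structure is relaxed again: reactants and products stand as optimised in the gas phase.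

For the reaction energy in the gas phase the calculation returns -11.5 kcal/mol for the 4-cyanophenyl member and -12.6 kcal/mol for the 3-fluorophenyl member, so that the 3-fluorophenyl member lies 1.1 kcal/mol lower.

Taken in a conductor-like polarizable continuum model of acetonitrile, the reaction energy is -2.9 kcal/mol in the 4-cyanophenyl member's case and -4.9 kcal/mol in the 3-fluorophenyl member's; the difference comes to 2.0 kcal/mol, and the lower value belongs to the 3-fluorophenyl member.

On paper, the 3-fluorophenyl member's reaction forwards and the 4-cyanophenyl member's backwards add up to an exchange, whose energy is the 3-fluorophenyl member's reaction energy less the 4-cyanophenyl member's.

On going from the gas phase to the conductor-like model of acetonitrile the reaction energy of the 4-cyanophenyl member shifts by +8.6 kcal/mol, the one of the 3-fluorophenyl member by +7.7 kcal/mol: the difference goes from -1.1 kcal/mol to -2.0 kcal/mol, a change of 0.9 kcal/mol.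

From 31 reactions of this class 40 pairs were formed and counted: this change of medium shifts a reaction energy by 7.6 kcal/mol and the difference within a pair by 0.7 kcal/mol, median sizes; in eight pairs out of ten the difference changes by at most 1.0 kcal/mol; 22 pairs can be ranked in the gas phase, and in the conductor-like model of acetonitrile the ranking is unchanged in 20, reversed in none and lost, as too close, in 2; this pair was itself counted.

If a further pair from the class is to be judged, take the difference in the conductor-like model of acetonitrile to be its value in the gas phase: within 1.0 kcal/mol of that value eight times out of ten; in 20 of the 22 ranked pairs the lower member stays the same; single reaction energies are shifted at least twice as much, 7.6 kcal/mol against 0.7 kcal/mol in the median; the 1.0 kcal/mol reflects how the differences scatter, not how accurate the continuum model is.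

This pair's own difference changes by 0.9 kcal/mol between the two settings, within the rule's 1.0 kcal/mol; the 3-fluorophenyl member stays the lower member, in the gas phase and in the conductor-like model of acetonitrile.

How often such an estimate holds was counted on some computed cases of the class; for further cases it may hold less often.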